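`CCO[C:1]1=[N:7][C@H:6](C)[CH2:3]1>>CCO[C:1](/[N:7]=[CH:6]/C)=[CH2:3]`

`C[C@@H:6]1[CH2:3][C:1](CC#N)=[N:7]1>>C/[CH:6]=[N:7]/[C:1](CC#N)=[CH2:3]`

Read from left to right, both reactions drawn here are of one class: each is a four-electron ring opening of a 1-azetine.

The single change between the two structures is the group on C1: an ethoxy group in the ethoxy member, a cyanomethyl group in the cyanomethyl member. Everything else in the drawings is the same. Each reactant is a four-membered ring with one nitrogen and three carbons. Going round it: C1 carries the varied group and is double-bonded to N7, N7 is bonded to C6, C6 carries a methyl group and a hydrogen, and C3, a methylene, closes the ring back to C1. In both members one bond breaks, C3-C6. C1-N7 drops to a single bond, N7-C6 rises to a double bond and C3-C1 rises to a double bond. The varied group sits on C1: C1 keeps its three neighbours and is bonded to C3, one end of the broken bond. Each product is an open chain running from the methylene end C3 through C1 and N7 to C6, which keeps its methyl group.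

A gap is called only where it is larger than 1.0 kcal/mol; all barriers here are electronic energies in the gas phase; the geometries come from B3LYP-D3(BJ)/def2-SVP for both levels; the two barriers have the same kind of zero: the reactant at its lowest located minimum.

For the ethoxy member the barrier at B3LYP/def2-SVP is 33.9 kcal/mol, for the cyanomethyl member it is 32.3 kcal/mol, a gap of 1.6 kcal/mol with the cyanomethyl member as the lower.

At B3LYP-D3(BJ)/def2-SVP the barrier is 33.7 kcal/mol for the ethoxy member and 32.1 kcal/mol for the cyanomethyl member; the gap is 1.6 kcal/mol, and the lower barrier is the cyanomethyl member's.

The change from B3LYP/def2-SVP to B3LYP-D3(BJ)/def2-SVP moves the ethoxy member's barrier by -0.2 kcal/mol and the cyanomethyl member's by -0.2 kcal/mol: taken as the cyanomethyl member's barrier less the ethoxy member's, the gap is -1.6 kcal/mol before the change and after, the same to the tenth.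

With 399 pairs of 336 reactions of this class counted, by size, the median move is 0.3 kcal/mol for a barrier and 0.2 kcal/mol for a gap, and eight gaps of ten move by 0.8 kcal/mol or less; 266 of the pairs have a gap that is called at B3LYP/def2-SVP: at B3LYP-D3(BJ)/def2-SVP the order is kept in 254 of these, turned round in none and too close to call in 12; the count takes in this pair too.

Should a further pair of this class come up, the gap at B3LYP/def2-SVP carries over to B3LYP-D3(BJ)/def2-SVP as it is, within 0.8 kcal/mol in eight cases of ten; a barrier by itself moves by 0.3 kcal/mol in the median, more than a gap (0.2 kcal/mol) but less than twice as far; how true either level is lies outside these numbers.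

With 0.0 kcal/mol, the move of this pair's gap lies within the allowance of 0.8 kcal/mol; the cyanomethyl member has the lower barrier at B3LYP/def2-SVP and at B3LYP-D3(BJ)/def2-SVP alike: the order holds.

How often such an estimate holds was counted on some computed cases of the class; for further cases it may hold less often.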